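`COC(=O)[C:2]#[N+:4][N-:7]C.C[C:8]#[CH:5]`

A methyl ester group sits on C2 and a methyl group on N7 of the left-hand reactant, while a methyl group sits on C8 and a hydrogen on C5 of its partner, in the reaction drawn as `COC(=O)[C:2]#[N+:4][N-:7]C.C[C:8]#[CH:5]>>COC(=O)[c:2]1[n:4][n:7](C)[cH:5][c:8]1C`. As drawn, from left to right, this step is a 1,3-dipolar cycloaddition of a nitrile imine to an alkyne. The first molecule, `C[N-:7][N+:4]#[C:2]C(=O)OC`, is an open chain of three atoms with C2 and N7 at its ends and N4 in the middle; C2-N4 is drawn as a triple bond, N4 carries a formal positive charge and N7 a formal negative charge. The second molecule, `[CH:5]#[C:8]C`, is propyne, with its triple bond between C8 and C5. The right-hand side holds one molecule, `COC(=O)[c:2]1[n:4][n:7](C)[cH:5][c:8]1C`, a pyrazole: a ring of five atoms, C2, N4, N7, C5 and C8, with no formal charge on any atom. Two bonds form, C2-C8 and N7-C5, each joining one end of the chain to one carbon of the alkyne. No pair of bonded atoms comes apart as drawn. In a Kekulé drawing of the product, C2-N4 drops to a double bond, and C8-C5 drops to a double bond as well. The ester group on C2 and the methyl group on C8 stand on neighbouring ring atoms, as do the hydrogen on C5 and the methyl group on N7. Both reaction energies are taken between the separate, relaxed molecules of the two sides, the reactant side's energy being taken off the product side's; the class is one in which two molecules become one; energies, geometries and harmonic frequencies alike come from B3LYP-D3(BJ)/def2-SVP, gas phase. The correction of this step is +6.0 kcal/mol: its reaction energy is -112.6 kcal/mol in electronic energy and -106.6 kcal/mol with zero-point energy. The correction is a change in zero-point energy, the energy that every vibration keeps even at absolute zero: one molecule made from two has more vibrations than the two had together. Whatever the class, over 22,029 computed steps in which two molecules become one, the largest with 28 non-hydrogen atoms, the middle one of the corrections is +4.5 kcal/mol; four in five stay between +3.4 kcal/mol and +5.6 kcal/mol; so a step of no known class is estimated by its electronic reaction energy plus 4.5 kcal/mol, with 1.1 kcal/mol as the margin. That count is mostly of cycloadditions, though, and a whole class of any kind can lie outside its margin. Narrowed to this class (384 counted steps) the median correction is +5.8 kcal/mol and four in five fall between +5.3 kcal/mol and +7.0 kcal/mol; the step told here stands inside that range. To estimate the reaction energy with zero-point energy of a further step of this class, add 5.8 kcal/mol to its electronic reaction energy and allow 1.2 kcal/mol (how far that range reaches from its median); neither margin says how accurate a reaction energy is at this level: each measures the spread of the correction. Worked on this step, the rule by the count of molecules gives -108.1 kcal/mol; computed: -106.6 kcal/mol; 1.5 kcal/mol apart, outside the count's margin of 1.1 kcal/mol. The class's rule yields -112.6 kcal/mol plus 5.8 kcal/mol, that is -106.8 kcal/mol, and leaves 0.2 kcal/mol to the computed -106.6 kcal/mol: inside the class's margin of 1.2 kcal/mol; the nearer estimate is the class's.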